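Which bonds change in `[BH3-:7][NH3+:4].CN(C)c1ccc([CH:5]=[O:8])cc1>>[BH2:7][NH2:4].CN(C)c1ccc([CH2:5][OH:8])cc1`, how far apart do its barriers lie in two kinds of calculation on one set of geometries, and what is to be allowed for on a next step of its class?

In `[BH3-:7][NH3+:4]`, B7 bears three hydrogens, H7 among them, and a formal negative charge. N4 also bears three hydrogens, H4 among them, and a formal positive charge, and a single bond joins B7 to N4. The second molecule, `CN(C)c1ccc([CH:5]=[O:8])cc1`, is a benzaldehyde: C5 bears one hydrogen, a double bond to O8 and a bond to a benzene ring. On that ring, the carbon para to the one that holds C5 carries a dimethylamino group with its two methyl groups.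

The step drawn here, read from left to right, is a transfer of two hydrogens from an amine borane to a carbonyl group.

The two hydrogens that change places are H7 on boron and H4 on nitrogen. B7-H7 breaks and H7-C5 forms, so the hydrogen from boron ends on the carbonyl carbon. H4-N4 breaks and H4-O8 forms, so the hydrogen from nitrogen ends on the carbonyl oxygen. C5-O8 drops to a single bond. Two bonds to hydrogen form and two break in the same step, and the benzene ring and the dimethylamino group are drawn alike on both sides of the arrow.

The products are `[BH2:7][NH2:4]` and `CN(C)c1ccc([CH2:5][OH:8])cc1`. In the first, B7 and N4 each bear two hydrogens, are drawn joined by a single line and carry no formal charge. The second is a primary alcohol: C5 now bears two hydrogens, and O8 bears the former H4.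

Electronic energies in the gas phase, barriers from the separated molecules; both levels on geometries from B3LYP-D3(BJ)/def2-SVP. This step's barrier is 7.0 kcal/mol at M06-2X/def2-TZVP and 9.3 kcal/mol at ωB97M-V/def2-TZVP: it moves by +2.3 kcal/mol. Among the 41 steps of its class computed alike the median move is +2.1 kcal/mol; between +1.7 kcal/mol and +2.3 kcal/mol lie eight of ten: this step lies at the upper edge of that span. A next step of this class computed alike: its barrier at M06-2X/def2-TZVP plus the class's median, give or take 0.4 kcal/mol, is what to expect at ωB97M-V/def2-TZVP: it held in eight of ten or more of these steps. For this step too the sum came within the allowance: 9.1 kcal/mol, 0.2 kcal/mol from its barrier at ωB97M-V/def2-TZVP; without the median added the miss is 2.3 kcal/mol; this step is itself among the 41 steps counted.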